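A pyridine ring in `C[Si](C)(C)Oc1cc[c:3]([N:4]=[N+:5]=[N-:9])[n:2]c1` carries two groups. An azide group stands on C3, and C3 is the direct neighbour of the ring nitrogen N2. A trimethylsilyloxy group stands on the ring carbon that is separated from N2 by one further ring carbon. The azide group is a chain of three nitrogen atoms, N4, N5 and N9, joined to the ring through N4. As drawn, N5 carries a formal positive charge and N9 a formal negative charge. N9 is the terminal atom of the chain and has N5 as its single neighbour, while both neighbours of N2 are ring atoms. On the other side of the arrow stands `C[Si](C)(C)Oc1cc[c:3]2[n:4][n:5][n:9][n:2]2c1`, an isomer of the reactant that is drawn with no formal charges. The product holds a five-membered ring fused to the six-membered ring, with four nitrogen atoms and one carbon atom in the new ring. Its members are N2, C3, N4, N5 and N9, and the two rings share N2 and C3. The new bond is N2-N9, which joins the end of the chain to the ring nitrogen. The trimethylsilyloxy group stays on its ring carbon in both structures.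

The step drawn here, read from left to right, is an azide-tetrazole ring closure. In this account, energies are given in electronic energy at B3LYP-D3(BJ)/def2-SVP in the gas phase, unless something else is named, and a barrier is counted from the minimum at the reactant end of the path. Likewise, charges are IAO charges and bond orders are Wiberg bond orders in the IAO basis. The path runs in one stage.

Along the path, the atoms to look at are N2 and N9: at 26% of the stretch of the path in which the bonds change the electronic energy at B3LYP-D3(BJ)/def2-SVP in the gas phase is 19.1 kcal/mol above the minimum at the reactant end of the path, with N2-N9 at 2.20 Å (bond order 0.23). Where does the transition state lie? The transition state comes at 48% of the stretch of the path in which the bonds change. How high does the path stand there? The calculation gives a barrier of 21.0 kcal/mol in electronic energy above the minimum at the reactant end of the path at B3LYP-D3(BJ)/def2-SVP in the gas phase. Beside it stands a barrier of 20.4 kcal/mol in electronic energy above the minimum at the reactant end of the path at ωB97M-V/def2-TZVP//B3LYP-D3(BJ)/def2-SVP in the gas phase. How far have the bond changes come at the transition state? Judged by how far the bond changes have come, the transition state is early. Where along the stretch does N2-N9 reach the middle of its change? N2-N9 is half changed at 60% of the stretch of the path in which the bonds change. N2 and N9 are again the atoms to look at on the far side of the transition state: at 77% of the stretch of the path in which the bonds change the electronic energy at B3LYP-D3(BJ)/def2-SVP in the gas phase is 15.6 kcal/mol above the minimum at the reactant end of the path, with N2-N9 at 1.66 Å (bond order 0.84). The point at 77% of that stretch is not the path's end: its energy stands 14.4 kcal/mol above the minimum at the product end of the path. The step has a 1.2 kcal/mol reaction energy in electronic energy between the minima at the two ends of the path at B3LYP-D3(BJ)/def2-SVP in the gas phase. This step's reaction energy is better taken from ωB97M-V/def2-TZVP, which on the same geometries gives -4.7 kcal/mol. In electronic energy the step is therefore downhill, not uphill.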